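Student: What goes on in this step, `c1cccc(n1-c1ccc(cc1)C(N(c1[c:1]cc(C(=O)N)cc1NC(=O)c1ccc(Cl)nc1)C[CH:5]=[CH2:6])=O)=O>>c1cc(ccc1C(N1C[CH:5][CH2:6][c:1]2cc(C(N)=O)cc(NC(=O)c3cnc(cc3)Cl)c21)=O)-n1c(=O)cccc1`?

Tutor: Take the bonds in turn. C6-C1 forms, and it is the one new bond. C6-C5 becomes a single bond. No bond is drawn as breaking. Now look at what surrounds those atoms. C1 is a ring carbon with an open valence, and its neighbour in the ring carries a nitrogen. That nitrogen bears a carbonyl group and the allyl chain, in which C5 is attached to a methylene group and C6 is the terminal methylene carbon. The same ring also bears a primary amide group and a second amide group linked through its nitrogen. In the product, C6 is bonded to C1 and C5 carries the open valence. The reaction is a six-membered ring closure by an aryl radical on an allyl group.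

So, how far apart are the two carbons at the transition state, and how much has the double bond stretched? The transition state has a C6-C1 separation of 2.34 Å at the saddle point, with C6-C5 at 1.34 Å at the saddle point. For comparison, the reactant has C6-C5 at 1.32 Å in the path's first minimum. In the product, we find C6-C1 at 1.51 Å in the path's last minimum, alongside C6-C5 measuring 1.49 Å at the product end of the path.

What is the barrier, then? For the energies, numbers mean gas-phase free energy (1 atm, 298 K, low modes after Grimme), counted from the minimum on the reactant side. The source of coordinates and energies is OrbMol v2, a neural network potential. This closure has a 4.3 kcal/mol barrier. And where does the step finish? The calculation returns a -38.3 kcal/mol reaction energy between the two end minima. A single initial conformer lies behind the barrier. The potential imitates ωB97M-V with def2-TZVPD.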